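`CC[c:6]1[n:5][n:7][cH:4][n:9][n:11]1.C[C:10]#[CH:1]`

The question: what does a methyl group on C10 do to the barrier of the cycloaddition `CC[c:6]1[n:5][n:7][cH:4][n:9][n:11]1.C[C:10]#[CH:1]>>CC[C@@:6]12[N:5]=[N:7][C@@H:4]([N:9]=[N:11]1)[CH:1]=[C:10]2C`, set beside the same addition to `C#C`? In `CC[c:6]1[n:5][n:7][cH:4][n:9][n:11]1` the ring carbon C6 carries an ethyl group and the ring carbon C4 carries hydrogen, with nitrogen atoms as the neighbours of both. In the alkyne `C[C:10]#[CH:1]`, C1 carries hydrogen and C10 carries the methyl group; in the hydrogen member C10 carries hydrogen in its place. C6-C10 and C4-C1 form in the reaction. The change sits directly on an atom that gains a bond, and the partner of that atom, C6, bears the ethyl group.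

The forecaster reasoned that the ring would draw electron density from the filled orbital of the alkyne. It reasoned that the barrier would depend on how rich in electrons the alkyne is. The forecaster thought that a methyl group would raise the energy of that filled orbital. The forecaster expected the methyl group on C10 to face the ethyl group on C6 across the forming bond, and it judged that this would cost relatively little. The forecaster concluded that the methyl member should have the lower barrier, and that the gap should stay short of what a strong donor would give.

In the calculation, the level is ωB97M-V/def2-TZVP//B3LYP-D3(BJ)/def2-SVP in the gas phase, the energies are given in electronic energy and a barrier is counted from the separated molecules, unless something else is named. On the order of the two barriers, the blind forecast that the methyl member would have the lower barrier does not hold: the barrier in electronic energy above the separated molecules at ωB97M-V/def2-TZVP//B3LYP-D3(BJ)/def2-SVP in the gas phase for the hydrogen member, 17.5 kcal/mol, is lower than that for the methyl member, 19.3 kcal/mol. The blind forecast of 2.0 kcal/mol for the gap by which the methyl member would lie below the other, both barriers taken in electronic energy above the separated molecules at ωB97M-V/def2-TZVP//B3LYP-D3(BJ)/def2-SVP in the gas phase, came out 3.8 kcal/mol too large. Computed from one member to the other, the barrier in electronic energy above the separated molecules at ωB97M-V/def2-TZVP//B3LYP-D3(BJ)/def2-SVP in the gas phase of the methyl member lies 1.8 kcal/mol above that of the hydrogen member.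

The transition states come next, and the charges are IAO charges and the bond orders are of Wiberg's kind, in the IAO basis, at B3LYP-D3(BJ)/def2-SVP. The bond to ask about next is C6-C10, the new bond at the carbon that carries the varied group. C6-C10 at the transition state of the hydrogen member, 2.19 Å, is shorter than that bond at the transition state of the methyl member, 2.36 Å. Then comes the other new bond, C4-C1, at the carbon that carries hydrogen in both members. C4-C1 at the transition state of the hydrogen member, 2.16 Å, is longer than that bond at the transition state of the methyl member, 2.06 Å. Within the hydrogen member, C6-C10 at the transition state of the hydrogen member, 2.19 Å, and C4-C1, 2.16 Å, are about the same. At the transition state of the hydrogen member, C4-C1 and C6-C10 are about equally far along. Within the methyl member, C4-C1 at the transition state of the methyl member, 2.06 Å, is shorter than C6-C10, 2.36 Å. The transition state is early in both members.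

The alkyne carbons carry charge as well. At the carbon bearing the varied group, the charge on C10 at the transition state of the methyl member, 0.02 e, is more positive than that at the transition state of the hydrogen member, -0.16 e. At its neighbour, the charge on C1 at the transition state of the hydrogen member, -0.16 e, is more positive than that at the transition state of the methyl member, -0.20 e. On the ring side, the two members are about the same in the charge on C6 and the charge on C4, all at the transition state.

The step ends in the bridged product, `CC[C@]12N=N[C@H](C=C1C)N=N2` for the methyl member and `CC[C@]12C=C[C@H](N=N1)N=N2` for the hydrogen member. The reaction energy in electronic energy between the separate, relaxed molecules of the two sides at ωB97M-V/def2-TZVP//B3LYP-D3(BJ)/def2-SVP in the gas phase for the methyl member, -38.5 kcal/mol, is higher than that for the hydrogen member, -40.6 kcal/mol. A second pair of barriers remains: the barrier in electronic energy above the separated molecules at B3LYP-D3(BJ)/def2-SVP in the gas phase for the methyl member, 14.7 kcal/mol, is higher than that for the hydrogen member, 13.6 kcal/mol.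

And the C4-C1 distance at the transition state beside the barrier?

In this pair the lower barrier in electronic energy above the separated molecules at ωB97M-V/def2-TZVP//B3LYP-D3(BJ)/def2-SVP in the gas phase goes with the longer C4-C1 distance at the transition state.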